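The bonds that have to be made and broken are named by the atom labels of the reaction as drawn, `C[C:4](C)(O)[C:6](=[O:3])[C:5](=O)O>>[O+:3]#[C-:6].C[C:4](C)(O)[C:5](=O)O`. Sorted by what happens to the bonds, this step stands with steps that start from one molecule, from two public data sets, recomputed at one level, in which likewise a carbon-carbon bond forms, two carbon-carbon bonds break and a carbon-oxygen double bond becomes a triple bond. Membership goes by the changing bonds and by which of them share an atom, not by what else the molecule bears; the largest member has 10 non-hydrogen atoms. The reactant is an open-chain keto acid. Its ketone carbon C6 carries a double bond to O3 and single bonds to two carbon neighbours, C4 and C5. C4 bears two methyl groups and a hydroxyl group beside its bond to C6. C5 is the carbon of the carboxylic acid group, with a carbonyl oxygen and a hydroxyl oxygen of its own, and the two carbonyl groups of the reactant stand on adjacent carbons. C4-C6 breaks and C5-C6 breaks in the same step, and C4-C5 forms between the two carbons that were the neighbours of C6. C6-O3 rises to a triple bond. One molecule of reactant gives two molecules of product. One is carbon monoxide, `[C-:6]#[O+:3]`, drawn with a negative formal charge on C6 and a positive formal charge on O3. The other is a hydroxy acid, `C[C:4](C)(O)[C:5](=O)O`, in which C4 now bears the carboxylic acid carbon C5. At the saddle point three of the four labelled atoms form a ring, and the other labelled atom lies outside it. The two barriers are taken from the minimum at the reactant end of the path; one level serves throughout, B3LYP-D3(BJ)/def2-SVP in the gas phase, for geometries and harmonic frequencies too; in this class one molecule passes through the saddle point. No vibration is ever at rest; what all of them keep at absolute zero is the zero-point energy, and its change enters the barrier. For this step the calculation gives 60.3 kcal/mol in electronic energy and 58.0 kcal/mol with zero-point energy: its correction is -2.3 kcal/mol. 36 of this class's steps give a median correction of -3.2 kcal/mol; their middle four fifths span -4.1 kcal/mol to -2.7 kcal/mol; the step told here lies over that range. To estimate a further step of this class, take 3.2 kcal/mol off its electronic barrier and expect to be within 0.9 kcal/mol, as for at least four in five counted steps. For this step the median correction gives 57.1 kcal/mol, the computed barrier 58.0 kcal/mol: a gap of 0.9 kcal/mol, inside the margin; the margin is the longer of that range's two sides from the median, so a step beyond the end nearer the median can still lie inside it.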